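One bond has to be broken in `C[C@@H:6]1[C:5](=O)[CH:4]=[C:1]1C1OCCO1>>C/[CH:6]=[C:1](/C1OCCO1)[CH:4]=[C:5]=O` and none has to be made from nothing: C5-C6, a single bond of the ring. Notes on the starting material. It is a four-membered carbon ring with a ketone and one ring double bond. By labels, C5 is the carbonyl carbon, C4 bears one hydrogen and is double-bonded to C1, and C6 closes the ring between C1 and C5. Groups on the reacting atoms, as drawn: C6 carries a methyl group and a hydrogen and is a stereocentre. C1 carries a dioxolane ring, attached through the carbon that stands between that ring's two oxygens. C4 has nothing on it but its hydrogen, and C5 nothing but its oxygen. Opening the four-membered ring at that one bond gives an open chain, and three bonds get rewritten: C1-C6 rises to a double bond, C4-C1 drops to a single bond, and C5-C4 rises to a double bond. The product is a ketene: C5 now has two double bonds, one to C4 and one to oxygen, and C6 is an alkene carbon.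

For this reaction's class there is a card (the numbers of one class's reactions, counted together), made from 40 reactions that we computed ourselves; as drawn, each is an electrocyclic ring opening of a cyclobutenone to a vinylketene; without exception they start from a 4-methylcyclobutenone with a group at position 3; where a reaction has more than one path, the card counts the one that forms the new stereogenic double bond in the (E) form. Electronic energies throughout, at ωB97M-V/def2-TZVP//B3LYP-D3(BJ)/def2-SVP in the gas phase; barriers are measured from the minimum at the reactant end of the path. The card's barriers: median 31.4 kcal/mol; eight in ten from 28.8 kcal/mol to 32.1 kcal/mol. For a member left out, the estimate by the others' median lies 1.0 kcal/mol from its calculated barrier on the mean; it comes within two kcal/mol for 78% of the members. Estimated from the other members alone, this reaction's barrier is 31.4 kcal/mol. This reaction's calculated barrier is 31.6 kcal/mol. Held against the range that eight in ten of the card's barriers fill, this barrier lies inside it. The estimate is 0.2 kcal/mol too low; this miss is smaller than the card's mean error, 1.0 kcal/mol. At the saddle point, for C5-C6 the card's middle eight tenths run from 2.09 Å to 2.14 Å, the card's estimate is 2.11 Å, the calculated length 2.11 Å.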